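`Cl[C:9]#[C:2][CH2:6][O:8][CH:5]=[CH2:1]`

Let's start with what sits on the board. The oxygen O8 carries a vinyl group, C5 and C1, on one side and a methylene, C6, on the other. C6 is joined to the alkyne carbon C2, and the far alkyne carbon, C9, bears the chlorine. We write the step out as `Cl[C:9]#[C:2][CH2:6][O:8][CH:5]=[CH2:1]>>Cl[C:9]([CH2:1][CH:5]=[O:8])=[C:2]=[CH2:6]`.

The step drawn here, read from left to right, is a propargyl Claisen-type [3,3]-sigmatropic rearrangement to an allene.

Reading the labels, C1-C9 forms and O8-C6 breaks, while C5-O8 and C2-C6 rise to double bonds, C2-C9 drops from a triple to a double bond and C1-C5 drops to a single bond. The reacting atoms form a ring of six atoms at the transition state.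

How high should this climb be? The forecaster reasoned that the oxygen should ease the bond reorganisation compared with an all-carbon rearrangement. It reasoned that the alkyne should be a poorer partner than an alkene, with the new bond forming at a linear carbon that has to bend. The forecaster judged the effects of the chlorine to nearly cancel. The barrier should then stand somewhat above that of the all-alkene analogue. For the overall energy, the forecaster reasoned that gaining a carbonyl and a carbon-carbon single bond should pay well for the lost ether bond and pi bond. It expected the allene to give a little of that back.

Now let's fix our terms. The setting, unless another is named: electronic energy, ωB97M-V/def2-TZVP//B3LYP-D3(BJ)/def2-SVP, the gas phase, with a barrier measured from the reactant at its lowest located minimum.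

The calculation gives a 31.4 kcal/mol barrier above the reactant at its lowest located minimum, in electronic energy at ωB97M-V/def2-TZVP//B3LYP-D3(BJ)/def2-SVP in the gas phase. The blind forecast of 31.0 kcal/mol for the barrier in electronic energy above the reactant at its lowest located minimum at ωB97M-V/def2-TZVP//B3LYP-D3(BJ)/def2-SVP in the gas phase turned out 0.4 kcal/mol too low, which counts as a hit.

Now we walk through the kinds of energy. Zero-point energy is the energy that every vibration keeps even in its lowest quantum state. With that term in, we write a 29.8 kcal/mol barrier above the reactant at its lowest located minimum, in electronic energy with zero-point energy at ωB97M-V/def2-TZVP//B3LYP-D3(BJ)/def2-SVP in the gas phase. Going from electronic energy to electronic energy with zero-point energy at B3LYP-D3(BJ)/def2-SVP in the gas phase lowers the barrier, counted from the reactant at its lowest located minimum, by 1.6 kcal/mol.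

Enthalpy comes next, with a 29.4 kcal/mol barrier above the reactant at its lowest located minimum, in enthalpy at ωB97M-V/def2-TZVP//B3LYP-D3(BJ)/def2-SVP in the gas phase. Going from electronic energy to enthalpy at B3LYP-D3(BJ)/def2-SVP in the gas phase lowers the barrier, counted from the reactant at its lowest located minimum, by 2.0 kcal/mol.

On to free energy, where we have a 30.5 kcal/mol barrier above the reactant at its lowest located minimum, in free energy (harmonic, 1 atm) at ωB97M-V/def2-TZVP//B3LYP-D3(BJ)/def2-SVP in the gas phase. Going from electronic energy to free energy (harmonic, 1 atm) at B3LYP-D3(BJ)/def2-SVP in the gas phase moves the barrier, counted from the reactant at its lowest located minimum, by 0.9 kcal/mol: the two values count as about the same. The low modes give us a 30.5 kcal/mol barrier above the reactant at its lowest located minimum, in free energy (low modes after Grimme, 1 atm) at ωB97M-V/def2-TZVP//B3LYP-D3(BJ)/def2-SVP in the gas phase. With the standard state changed as well, we reach a 30.5 kcal/mol barrier above the reactant at its lowest located minimum, in free energy (low modes after Grimme, 1 M) at ωB97M-V/def2-TZVP//B3LYP-D3(BJ)/def2-SVP in the gas phase.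

Next we keep the geometries and change the method. The barrier in electronic energy above the reactant at its lowest located minimum in the gas phase, always with the saddle point and the minima on both sides as optimised at B3LYP-D3(BJ)/def2-SVP, comes to 27.2 kcal/mol at B3LYP-D3(BJ)/def2-SVP, 26.9 kcal/mol at PBE0-D3(BJ)/def2-SVP, 26.5 kcal/mol at PBE0-D3(BJ)/def2-TZVP, 31.9 kcal/mol at ωB97X-D/def2-SVP and 31.4 kcal/mol at ωB97M-V/def2-TZVP. Let's take the shifts one at a time. To begin, going from B3LYP-D3(BJ)/def2-SVP to PBE0-D3(BJ)/def2-SVP//B3LYP-D3(BJ)/def2-SVP, in electronic energy in the gas phase, moves the barrier, counted from the reactant at its lowest located minimum, by 0.3 kcal/mol: the two values count as about the same. Then, going from B3LYP-D3(BJ)/def2-SVP to PBE0-D3(BJ)/def2-TZVP//B3LYP-D3(BJ)/def2-SVP, in electronic energy in the gas phase, moves the barrier, counted from the reactant at its lowest located minimum, by 0.7 kcal/mol: the two values count as about the same. And finally, going from B3LYP-D3(BJ)/def2-SVP to ωB97X-D/def2-SVP//B3LYP-D3(BJ)/def2-SVP, in electronic energy in the gas phase, raises the barrier, counted from the reactant at its lowest located minimum, by 4.7 kcal/mol.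

Where does the step lead? The path ends with a reaction energy of -25.7 kcal/mol between the minima at the two ends of the path, in electronic energy at ωB97M-V/def2-TZVP//B3LYP-D3(BJ)/def2-SVP in the gas phase. Beside it we write a reaction energy of -26.6 kcal/mol between the minima at the two ends of the path, in electronic energy at B3LYP-D3(BJ)/def2-SVP in the gas phase. We also have a reaction energy of -26.4 kcal/mol between the reactant and the product, each at its lowest located minimum, in electronic energy at ωB97M-V/def2-TZVP//B3LYP-D3(BJ)/def2-SVP in the gas phase. The blind forecast of -16.0 kcal/mol for the reaction energy in electronic energy between the reactant and the product, each at its lowest located minimum at ωB97M-V/def2-TZVP//B3LYP-D3(BJ)/def2-SVP in the gas phase turned out 10.4 kcal/mol too high.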